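I start with the drawing: `CC(=O)O[C@@:7]1(C)[C:1](=O)[CH:4]=[C:3]1C>>CC(=O)O/[C:7](C)=[C:3](\C)[CH:4]=[C:1]=O`.

On the left I see a four-membered ring made of C7, C1, C4 and C3. C1 is the carbonyl carbon of the ring ketone. C7 is bonded to C1 and carries two groups, a methyl group and an acetoxy group, the latter joined through its oxygen. C3 is the other ring neighbour of C7 and carries a methyl group. C4 carries one hydrogen and links C1 to C3. The ring double bond lies between C4 and C3.

On the right the ring is gone and I have an open chain. C1 stands at the end of it, doubly bonded to C4 and to its oxygen. C7 still holds its methyl group and its acetoxy group, and C3 still holds its methyl group.

Now the bonds, one at a time. C1-C7 breaks. C1-C4 rises to a double bond. C3-C7 rises to a double bond. C4-C3 drops to a single bond.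

The step drawn here, read from left to right, is an electrocyclic ring opening of a cyclobutenone to a vinylketene.

I write down what is open. How high is the climb from the ring? Where on the path does the transition state lie? How many stages does the path have? How does the far end of the path stand against the ring in energy? I will take these in turn, walking from the ring toward the chain. I pick C1-C7 to watch. It is the one bond on my list that breaks.

I fix the terms now. Barriers are counted from the minimum at the reactant end of the path; unless something else is named they are given in electronic energy, in the gas phase, at B3LYP-D3(BJ)/def2-SVP. The bond orders are of Wiberg's kind, in the IAO basis.

I stand near the start of the stretch and look at the ring bond C1-C7: 3% into the stretch of the path in which the bonds change, the electronic energy at B3LYP-D3(BJ)/def2-SVP in the gas phase stands at 8.1 kcal/mol above the minimum at the reactant end of the path; C1-C7 is 1.65 Å long (bond order 0.83).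

Next I look for the top of the climb. Where is it? The transition state comes at 58% of the stretch of the path in which the bonds change. How does that place read in terms of the bond changes? Judged by how far the bond changes have come, the transition state is late.

What does C1-C7 look like at the top? 58% into the stretch of the path in which the bonds change, the electronic energy at B3LYP-D3(BJ)/def2-SVP in the gas phase stands at 24.2 kcal/mol above the minimum at the reactant end of the path; C1-C7 is 2.12 Å long (bond order 0.37). I write down the height of the step as a barrier in electronic energy above the minimum at the reactant end of the path at B3LYP-D3(BJ)/def2-SVP in the gas phase that comes to 24.2 kcal/mol. Beside it I set a barrier in electronic energy above the minimum at the reactant end of the path at ωB97M-V/def2-TZVP//B3LYP-D3(BJ)/def2-SVP in the gas phase that comes to 27.8 kcal/mol.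

Stages come next. Does the path break into parts? The path runs in one stage.

Now I go on across the top. I keep watching C1-C7. 73% into the stretch of the path in which the bonds change, the electronic energy at B3LYP-D3(BJ)/def2-SVP in the gas phase stands at 21.7 kcal/mol above the minimum at the reactant end of the path; C1-C7 is 2.30 Å long (bond order 0.20). The point at 73% of that stretch is not the path's end: its energy stands 22.3 kcal/mol above the minimum at the product end of the path. The step as a whole has a reaction energy of -0.6 kcal/mol in electronic energy between the minima at the two ends of the path at B3LYP-D3(BJ)/def2-SVP in the gas phase.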